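Which bonds have to be made and broken to get across `[CH2:3]=[S+:2][O-:6].O=C/[CH:9]=[CH:1]/C(F)(F)F>>O=C[C@H:9]1[CH2:3][S:2][O:6][C@@H:1]1C(F)(F)F`, and what does the step come to?

Two bonds have to be made, C3-C9 and O6-C1, and no pair of atoms drawn as bonded on the left comes apart on the right. As drawn, from left to right, this step is a 1,3-dipolar cycloaddition of a sulfine (a thiocarbonyl oxide) to an alkene.

Let us take the drawing slowly, one side at a time. The left side holds two molecules. One, `[CH2:3]=[S+:2][O-:6]`, is a chain of three atoms: a methylene end at C3 with its two hydrogens, a positively charged sulfur S2 in the middle, and a negatively charged oxygen O6 at the other end. The other, `O=C/[CH:9]=[CH:1]/C(F)(F)F`, is an alkene drawn trans, in which C9 carries a formyl group and C1 carries a trifluoromethyl group, each beside one hydrogen. Each new bond joins an end of the three-atom chain to one carbon of the alkene.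

The right side holds one molecule, `O=C[C@H:9]1[CH2:3][S:2][O:6][C@@H:1]1C(F)(F)F`, a neutral five-membered ring of C3, S2, O6, C1 and C9. C3-S2 drops to a single bond, and C9-C1 drops to a single bond. The charges drawn on S2 and O6 are gone. C9 and C1 are drawn as stereocentres, each with a fixed configuration.

A reaction energy here is the product side's energy less the reactant side's, taken between the separate, relaxed molecules of the two sides; a single level serves throughout, B3LYP-D3(BJ)/def2-SVP in the gas phase, for geometries and harmonic frequencies too; throughout this class two molecules become one; 298.15 K, every species an ideal gas at 1 atm. For this step the calculation gives a reaction energy of -44.2 kcal/mol in electronic energy and of -26.5 kcal/mol in free energy: its correction is +17.7 kcal/mol. The entropy term alone comes to +14.3 kcal/mol: the product is one molecule where two moved and turned freely, and that motion is now vibration; the rest of the correction, +3.4 kcal/mol, is zero-point energy and thermal enthalpy. Class aside, over 22,021 computed steps in which two molecules become one, none larger than 28 non-hydrogen atoms, the corrections centre on a median of +18.1 kcal/mol, with four in five between +16.1 kcal/mol and +19.7 kcal/mol; for a step whose class is not counted, that gives: electronic reaction energy plus 18.1 kcal/mol, margin 2.0 kcal/mol. That count is mostly of cycloadditions, though, and a whole class of any kind can lie outside its margin, often at about 15 kcal/mol. Within the class, over 512 counted steps, the correction has its median at +18.6 kcal/mol; +17.7 kcal/mol to +19.7 kcal/mol holds four of five; the step told here stands at the lower end of that range. The finer rule puts the reaction energy in free energy of a further step of the class at its electronic reaction energy plus 18.6 kcal/mol, margin 1.1 kcal/mol, as far as that range reaches from the median; both margins are on the correction between the two kinds of energy, neither on the level's own error. On this step, by the count of molecules alone, -44.2 kcal/mol plus 18.1 kcal/mol gives -26.1 kcal/mol, 0.4 kcal/mol from the computed -26.5 kcal/mol: inside the count's margin of 2.0 kcal/mol. The class's rule on this step: -44.2 kcal/mol plus 18.6 kcal/mol gives -25.6 kcal/mol, 0.9 kcal/mol from the computed -26.5 kcal/mol, inside the class's margin of 1.1 kcal/mol; here the coarser rule comes nearer. The def2-SVP basis is too small for the bonds of oxidised sulfur. B3LYP-D3(BJ)/def2-SVP puts this step's electronic reaction energy too low: on the same geometries ωB97M-V/def2-TZVP gives -35.1 kcal/mol.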